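`C[N+:7](=[CH2:8])[N-:4]C(=O)C(F)(F)F.C[CH:6]=[CH2:3]>>C[N:7]1[CH2:8][C@@H:6](C)[CH2:3][N:4]1C(=O)C(F)(F)F`

`C[N+:7](=[CH2:8])[N-:4]C(=O)C(F)(F)F.CO[CH:6]=[CH2:3]>>CO[C@H:6]1[CH2:8][N:7](C)[N:4](C(=O)C(F)(F)F)[CH2:3]1`

The two reactions drawn here belong to one class: read from left to right, each is a 1,3-dipolar cycloaddition of an azomethine imine to an alkene.

The methyl member and the methoxy member start from one and the same dipole, `C[N+:7](=[CH2:8])[N-:4]C(=O)C(F)(F)F`: a chain of C8, N7 and N4, in which the methylene carbon C8 is double-bonded to N7, N7 carries a methyl group and a formal positive charge, and N4 carries a formal negative charge and a trifluoroacetyl group. The other partner in each is a monosubstituted alkene, with the methylene carbon C3 at its unsubstituted end and C6 at its substituted end. In both members two bonds form, C8-C6 and N4-C3. C8-N7 drops to a single bond, and C6-C3 drops to a single bond; each atom pair bonded in the reactants stays bonded in the product. The one group that is changed stands on C6, an atom that gains a bond. The alkene of the methyl member is propene, with a methyl group on C6; that of the methoxy member is methyl vinyl ether, with a methoxy group bound to C6 through oxygen. Each product is a saturated five-membered ring with two adjacent nitrogen atoms. The ring runs from N7 through C8, C6, C3 and N4 back to N7, and the varied group stays on C6.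

All barriers here come from one level, B3LYP-D3(BJ)/def2-SVP, in the gas phase; which barrier is the lower is said only for gaps over 1.0 kcal/mol; one set of geometries, from B3LYP-D3(BJ)/def2-SVP, serves both kinds of energy, and the harmonic frequencies come from there too; for either member a barrier is the height above the separated molecules; a free energy here means 298.15 K and an ideal gas at 1 atm for every molecule; from two separated molecules a barrier in free energy also counts the free motion that is lost when the two move as one at the saddle point, which the electronic energy leaves out.

The methyl member's barrier stands at 6.6 kcal/mol and the methoxy member's at 11.2 kcal/mol in electronic energy: the two lie 4.6 kcal/mol apart, and the methyl member has the lower barrier.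

In free energy one finds a barrier of 21.5 kcal/mol for the methyl member and of 25.7 kcal/mol for the methoxy member, a gap of 4.2 kcal/mol with the methyl member as the lower.

With the change of the kind of energy the methyl member's barrier moves by +14.9 kcal/mol and the methoxy member's by +14.5 kcal/mol; with its sign, as the methoxy member's barrier less the methyl member's, the gap reads +4.6 kcal/mol and then +4.2 kcal/mol: a move of 0.4 kcal/mol.

Among 105 counted pairs that 134 reactions of the class form, the same change of the kind of energy moves a barrier by 15.2 kcal/mol in the median and a pair's gap by 0.5 kcal/mol, sizes without sign; eight of ten gaps move by 1.0 kcal/mol or less; the order that is called in electronic energy, in 79 pairs, stands in free energy in 72, is turned round in none and is too close to call in 7; this pair is one of those counted.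

Should a further pair of this class come up, the gap in free energy is estimated as the gap in electronic energy, plus or minus 1.0 kcal/mol in eight cases of ten; the barriers themselves move at least twice as far: 15.2 kcal/mol in the median against 0.5 kcal/mol; the 1.0 kcal/mol comes from the spread of the gaps' moves and says nothing of the error of the harmonic treatment.

This pair's own move of the gap, 0.4 kcal/mol, lies within the 1.0 kcal/mol that covers eight cases of ten; the methyl member has the lower barrier in electronic energy and in free energy alike: the order holds.

How often such an estimate holds was counted on some computed cases of the class; for further cases it may hold less often.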